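`N[C:4](O)=[O:5].C[CH2:7][CH:3](C)[NH2:8]`

Bonds to keep track of: C4-C7, O5-H8, C7-C3 and H8-N8, with their non-hydrogen atoms all labelled in `N[C:4](O)=[O:5].C[CH2:7][CH:3](C)[NH2:8]>>[H]/[N:8]=[CH:3]/C.C[CH2:7][C:4](N)(O)[OH:5]`. Sorted by what happens to the bonds, this step stands with steps that start from two molecules, from a public data set, recomputed alike, in which likewise a carbon-carbon bond forms, a hydrogen-oxygen bond forms, a carbon-carbon bond breaks, a hydrogen-nitrogen bond breaks, a carbon-nitrogen single bond becomes a double bond and a carbon-oxygen double bond becomes a single bond. Membership goes by the changing bonds and by which of them share an atom, not by what else the molecules bear; the largest member has 10 non-hydrogen atoms. One partner is carbamic acid, `N[C:4](=[O:5])O`: C4 carries an amino group, a hydroxyl group and the double bond to O5. The other is sec-butylamine, `C[CH2:7][CH:3](C)[NH2:8]`: C3 carries a methyl group, one hydrogen, the nitrogen N8 and the methylene carbon C7, and C7 carries a methyl group of its own. N8 is a primary amine nitrogen with two hydrogens, and H8 is one of them. Note to self, the carbon side: C7-C3 breaks and C4-C7 forms, which hands the ethyl group built on C7 from C3 over to C4. The hydrogen side: H8-N8 breaks and O5-H8 forms, which hands H8 from N8 over to O5. C4-O5 drops to a single bond and C3-N8 rises to a double bond. At the saddle point the reacting atoms form a ring of six atoms. Out come ethanimine, `[H]/[N:8]=[CH:3]/C`, with a methyl group and one hydrogen on C3 and one hydrogen on N8, and an amino diol, `C[CH2:7][C:4](N)(O)[OH:5]`, with the ethyl group, the amino group and two hydroxyl groups on C4. Geometries from B3LYP-D3(BJ)/def2-SVP; on them electronic energies in the gas phase, barriers from the separated molecules. +10.0 kcal/mol: by so much this step's barrier moves from B3LYP-D3(BJ)/def2-SVP, 79.8 kcal/mol, to ωB97M-V/def2-TZVP, 89.8 kcal/mol. The class's own record, 98 steps computed alike: a median move of +10.1 kcal/mol, eight of ten from +8.2 kcal/mol to +12.1 kcal/mol: this step lies inside that span. The barrier at ωB97M-V/def2-TZVP of a next step computed alike is estimated by its barrier at B3LYP-D3(BJ)/def2-SVP with the class's median added, give or take 2.0 kcal/mol: of the steps counted, eight of ten or more bear that out. On this step itself the barrier at B3LYP-D3(BJ)/def2-SVP lies 10.0 kcal/mol from the one at ωB97M-V/def2-TZVP; the median added brings it to 89.9 kcal/mol, 0.1 kcal/mol away: within the allowance. This step is one of the 98 steps counted.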